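Both paths start from the same two molecules and make the same new bonds. Let us put the change on the board, as drawn for one of them: `C[c:1]1o[c:5](C)[cH:9][cH:8]1.C1COC([CH:3]=[O:6])O1>>C[C@@:1]12O[C@@:5](C)([CH:9]=[CH:8]1)[O:6][C@H:3]2C1OCCO1`. On the left stands `C[c:1]1o[c:5](C)[cH:9][cH:8]1`, a ring of five atoms with one oxygen in it. C1 and C5 flank that oxygen, each carrying a methyl group, and C8 and C9 complete the ring, each with one hydrogen. As drawn, the two ends of that ring are alike. The second molecule is `C1COC([CH:3]=[O:6])O1`: C3 is the carbon of an aldehyde group, O6 is its oxygen, and C3 also carries a saturated ring of five atoms with two oxygens in it.

Two bonds form: C1-C3 and C5-O6. Now we read the drawn product atom by atom. C3-O6 drops to a single bond, C1-C8 drops to a single bond, C9-C5 drops to a single bond, and C8-C9 rises to a double bond. The ring oxygen stays bonded to C1 and C5 and now bridges them. A second bridge runs through C8 and C9, and a third through C3 and O6.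

Where, then, is the fork? It lies in the name each path goes by, and in one atom. The endo path ends in `C[C@@:5]12[CH:9]=[CH:8][C@@:1](C)(O1)[C@H:3](C1OCCO1)[O:6]2`, the exo path in `C[C@@:5]12[CH:9]=[CH:8][C@@:1](C)(O1)[C@@H:3](C1OCCO1)[O:6]2`. Atom by atom the two products are bonded alike, and they differ in the configuration at C3, the carbon that keeps its hydrogen and the saturated ring. At the transition state of each path the reacting atoms form a ring of six atoms: C1, C3, O6, C5, C9 and C8.

Two questions stand open on the board. Which of the two paths has the lower barrier, and by how much? And do the two new bonds keep pace at each saddle point, or has one of them come further than the other?

How far has each new bond come? For that question, bond orders are Wiberg bond orders in the IAO basis, at B3LYP-D3(BJ)/def2-SVP. We take the endo path up to its saddle point and look at C1-C3 and C5-O6 there. C1-C3 is further along than C5-O6 at the endo transition state. Then we walk the exo path and look at the same two bonds. At the exo transition state, C1-C3 is further along than C5-O6.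

That leaves the energies. What follows is electronic energy at ωB97M-V/def2-TZVP on geometries from B3LYP-D3(BJ)/def2-SVP in the gas phase, with each barrier counted from the separated molecules, wherever nothing else is named. With the two saddle points side by side on the board, going from the exo path to the endo path lowers the barrier in electronic energy above the separated molecules at ωB97M-V/def2-TZVP//B3LYP-D3(BJ)/def2-SVP in the gas phase by 2.3 kcal/mol, from 17.1 kcal/mol to 14.8 kcal/mol. The endo path is favoured over the exo path, of the paths computed.

What else can we say of the two transition states? Let us go through the bonds again, this time with the paths next to each other. The two paths are about the same in the mean share of their change in bond order that the two forming bonds have made, the share of its change in bond order that C1-C3 has made, the share of its change in bond order that C5-O6 has made and the synchronicity, all at the transition state. Where does each saddle point stand between the two ends of its path? The transition state is central in both paths.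

Do the two products, with their different configuration at C3, differ in energy as well? The reaction energy in electronic energy between the separate, relaxed molecules of the two sides at ωB97M-V/def2-TZVP//B3LYP-D3(BJ)/def2-SVP in the gas phase on the exo path, -5.4 kcal/mol, and that on the endo path, -6.2 kcal/mol, are about the same.

One line remains for the board, to stand beside the barriers we wrote down: the barrier in electronic energy above the separated molecules at B3LYP-D3(BJ)/def2-SVP in the gas phase on the endo path, 12.3 kcal/mol, is lower than that on the exo path, 14.7 kcal/mol.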